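`C[Se@@:1](=[O:3])[C:6](C)(C)[CH2:8]CC(F)F`

Let us start with what you can read off the drawing. Se1 carries a methyl group and the doubly bonded O3. Its other carbon neighbour is C6, which bears two methyl groups of its own. Next to C6 stands C8, which bears H8 and a chain that runs through one methylene group to a carbon with two fluorines. Count along the bonds from O3 to H8 and you pass Se1, C6 and C8.

Here is the reaction as drawn: `C[Se@@:1](=[O:3])[C:6](C)(C)[CH2:8]CC(F)F>>C[Se:1][OH:3].C[C:6](C)=[CH:8]CC(F)F`. As drawn, from left to right, this step is a selenoxide syn elimination.

Now read the two sides against each other, bond by bond. H8 sits on C8 on the left and on O3 on the right, so H8-O3 is a new bond and H8-C8 breaks. C6-Se1 breaks too, and the one molecule comes apart into two. On the right you find a selenium compound in which Se1 keeps its methyl group, Se1-O3 drops to a single bond and O3 now carries the former H8. Beside it stands an alkene: C8-C6 rises to a double bond, C6 keeps its two methyl groups and C8 keeps its chain. That makes one bond that forms and two that break on the drawing. The methyl groups and the fluorines stay on their carbons.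

You need two conventions for the numbers. Here the level is B3LYP-D3(BJ)/def2-SVP in the gas phase, energies are told in electronic energy and a barrier is measured from the minimum at the reactant end of the path, save where something else is named. Bond orders are Wiberg bond orders in the IAO basis and charges are IAO charges.

Now keep your eye on H8 and Se1: at 25% of the stretch of the path in which the bonds change, the electronic energy at B3LYP-D3(BJ)/def2-SVP in the gas phase is 8.1 kcal/mol above the minimum at the reactant end of the path, with H8-O3 at 1.83 Å (bond order 0.09), H8-C8 at 1.12 Å (0.84), C6-Se1 at 2.35 Å (0.65).

Where does the transition state lie? 57% of the stretch of the path in which the bonds change lies before the transition state. And how high is it? The calculation gives a 15.4 kcal/mol barrier in electronic energy above the minimum at the reactant end of the path at B3LYP-D3(BJ)/def2-SVP in the gas phase. Beside that stands a 23.7 kcal/mol barrier in electronic energy above the minimum at the reactant end of the path at ωB97M-V/def2-TZVP//B3LYP-D3(BJ)/def2-SVP in the gas phase. Is this saddle point early, central or late? Early or late is judged here by the bond orders: on average the three forming and breaking bonds have come 46% of their way at the transition state (early under 40%, late over 60%), which makes it central; the place on the way, in per cent of the stretch, is a second measure.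

Now turn to the two bonds at H8. Do H8-C8 and H8-O3 change together or one after the other? Along the path H8-C8 and H8-O3 change together. You can put a place on each of them: H8-C8 has made half of its change by 58% of the stretch of the path in which the bonds change, and H8-O3 has made half of its change by 58% of that stretch. Which of the two has come further at the transition state? H8-C8 and H8-O3 are about equally far along at the transition state. And what about C6-Se1? C6-Se1 has made half of its change by 57% of the stretch of the path in which the bonds change. Along the path the bonds change in one stage.

Return once more to H8 and Se1: at 75% of the stretch of the path in which the bonds change, the electronic energy at B3LYP-D3(BJ)/def2-SVP in the gas phase is 4.9 kcal/mol above the minimum at the reactant end of the path, with H8-O3 at 1.00 Å (bond order 0.74), H8-C8 at 1.72 Å (0.12), C6-Se1 at 2.68 Å (0.14). At 75% of that stretch the path is not yet at its end: the energy there lies 15.5 kcal/mol above the minimum at the product end of the path. The step as a whole comes with a reaction energy that comes to -10.6 kcal/mol in electronic energy between the minima at the two ends of the path at B3LYP-D3(BJ)/def2-SVP in the gas phase.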